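`C/[N+:9]([CH2-:2])=[CH:3]/C#N.C[C:8]#[C:1]C=O>>C[N:9]1[CH2:2][C:8](C)=[C:1](C=O)[C@@H:3]1C#N` is the reaction as drawn. Of the two carbon ends on the ylide nitrogen, the bare methylene and the carbon carrying the cyano group, whose charge turns positive by the largest amount on the way to the transition state?

An ylide with a methyl group on nitrogen meets an alkyne that has a methyl group at one end and an aldehyde group at the other. Two bonds form, C3-C1 and C2-C8, and a five-membered ring closes. In the pairing, partner A is `[CH2-:2]/[N+:9](C)=[CH:3]\C#N`, which bears C2, C3 and N9, and partner B is `C[C:8]#[C:1]C=O`, which bears C1 and C8. In the calculation, where the path begins, the two partners lie side by side in one complex.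

Atom by atom, the IAO charge, at B3LYP-D3(BJ)/def2-SVP, in e at the reactant end of the path, then at the transition state, then at the product end: C3 -0.27, -0.16, -0.02; N9 0.08, 0.03, -0.23; C2 -0.28, -0.22, -0.13; C1 -0.13, -0.11, -0.07; C8 0.06, -0.03, 0.08.

C3 is the ylide carbon that carries the cyano group, and it sits next to N9; on the way to the transition state C3 has become more positive by 0.11 e: the largest such shift among the labelled atoms. The larger part of the shift in charge on the labelled atoms takes place after the transition state.

Bond by bond, the Wiberg order (IAO basis, at B3LYP-D3(BJ)/def2-SVP) at the reactant end of the path, the transition state, the product end: C3-C1 0.00, 0.12, 0.97; C2-C8 0.00, 0.34, 1.02; C1-C8 2.68, 2.43, 1.72; C2-N9 1.51, 1.34, 1.01.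

C2 is the methylene end of the ylide and C8 is the alkyne carbon with the methyl group, while C1 is the alkyne carbon next to the aldehyde group; at the transition state C2-C8, which forms, has gone through 33% of its change in bond order, the most among the bonds that form or break, and C3-C1, which forms, through 13%, the least. The synchronicity at the transition state is 0.56: it is counted only over the bonds that form or break (C3-C1 and C2-C8), not over those that only change their order, and 1 would mean that all of them have gone through the same share of their change in bond order.

The ylide around N9 and the alkyne C1-C8 both change shape on the approach: to reach their shapes at the transition state the two partners need about as much electronic energy at B3LYP-D3(BJ)/def2-SVP in the gas phase: partner A 7.4 kcal/mol, partner B 8.3 kcal/mol. Across C3-C1 and C2-C8 the computed structure shows an electronic interaction energy of -20.3 kcal/mol between the two distorted partners at the transition state at B3LYP-D3(BJ)/def2-SVP in the gas phase.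

For ring closure through C2-C8 and C3-C1 the calculation finds a barrier of -0.1 kcal/mol in electronic energy above the separated molecules at ωB97M-V/def2-TZVP//B3LYP-D3(BJ)/def2-SVP in the gas phase.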